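The forecaster's first thought on seeing `C[C:8](=O)[C:2](C)(C)/[C:7](C)=[CH:9]/O>>C[C:8](=O)[C@:7]1(C)[C@@H:9](O)[C:2]1(C)C` was a migration joined to a ring closure. The forecaster pictured the acetyl carbon C8 as a bridge across C2 and C7. It reasoned that the oxygen lone pair on the enol end would push density through the double bond, so that C7 could capture the migrating carbon. It reasoned that C9 would in turn be taken up by C2. The forecaster thought the cost should come from three bonds changing at once in a tight arrangement. It reasoned that the new small ring would weigh on the saddle point as well. With neither end of the path expected to be much better off than the other, the forecaster judged that the transition state should lie near the middle. It expected both bonds to the bridging carbon to be stretched there, with C8-C7 expected to be slightly the longer of the two. With no catalyst to help, the forecaster expected a costly but reachable climb.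

Now I go through it myself, from the drawing. I start with `C[C:8](=O)[C:2](C)(C)/[C:7](C)=[CH:9]/O`. C8 is the carbonyl carbon of the acetyl group. It sits on C2, which also carries two methyl groups. C2 is joined to C7, and C7 is doubly bonded to C9, the carbon with the hydroxyl group. I end at `C[C:8](=O)[C@:7]1(C)[C@@H:9](O)[C:2]1(C)C`. There C2, C7 and C9 make a three-membered ring, and the acetyl group stands on C7. So C2-C9 forms, C8-C7 forms, and C2-C8 breaks. I commit to that list.

What does the saddle point look like? The reacting atoms C2, C8, C7 and C9 close a ring of four atoms there. I take the migrating carbon's new bond as my starting question. The optimised structure has C8-C7 at 1.65 Å at the transition state. The forecast of 2.10 Å for C8-C7 is 0.45 Å longer than the calculated value. Next the old bond of the same carbon. In the starting minimum I find C2-C8 at 1.55 Å at the reactant end of the path. At the top it is C2-C8 at 1.58 Å at the transition state. On this bond, the forecast of 2.05 Å for C2-C8 is 0.47 Å longer than the calculated value. The ring-closing contact remains, and the geometry shows C2-C9 at 1.99 Å.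

How far has each bond come? A convention before I count: charges are IAO charges and bond orders are Wiberg bond orders in the IAO basis, at B3LYP-D3(BJ)/def2-SVP. Then I go bond by bond. C8-C7 stands at 75% of its change in bond order at the transition state. C2-C9 stands at 47% of its change in bond order. C2-C8 stands at 14% of its change in bond order. On average the three forming and breaking bonds stand at 45% of their change in bond order. As for where the saddle point lies on the path, the blind forecast that the transition state would be central holds: the transition state is central.

What moves at the top? The vibration there is a single imaginary frequency of 331i cm-1. Of the stretching of the three forming and breaking bonds in the imaginary mode, C2-C9 makes up 70%.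

Only the height is left. I fix the terms of the energies: energies are given in electronic energy at ωB97M-V/def2-TZVP//B3LYP-D3(BJ)/def2-SVP in the gas phase, unless something else is named, and a barrier is counted from the minimum at the reactant end of the path. The two minima are separated by a 7.8 kcal/mol reaction energy in electronic energy between the minima at the two ends of the path at ωB97M-V/def2-TZVP//B3LYP-D3(BJ)/def2-SVP in the gas phase. At this level the two ends lie further apart in energy than the forecaster expected, with the product the higher. For the climb itself the calculation finds a barrier in electronic energy above the minimum at the reactant end of the path at ωB97M-V/def2-TZVP//B3LYP-D3(BJ)/def2-SVP in the gas phase that comes to 73.1 kcal/mol. Set against that number, the blind forecast of 38.0 kcal/mol for the barrier in electronic energy above the minimum at the reactant end of the path at ωB97M-V/def2-TZVP//B3LYP-D3(BJ)/def2-SVP in the gas phase lies 35.1 kcal/mol under the calculated value.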